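What the forecaster could see was the pair of structures, the bonds that change, the level and the medium; it could see no number of the calculation. The step as drawn is `C/[CH:4]=[N:8]/O.C[CH2:5][CH2:9][NH2:6]>>[NH:6]=[CH2:9].C[CH:4]([NH:8]O)[CH2:5]C`. Here partner A is `C[CH2:5][CH2:9][NH2:6]`, which bears H6, C5, N6 and C9, and partner B is `C/[CH:4]=[N:8]/O`, which bears C4 and N8. In partner A, C5 is bonded to C9, C9 is bonded to N6, and N6 carries H6. In partner B, C4 and N8 are joined by a double bond, C4 carries a methyl group and N8 carries a hydroxyl group. Two bonds form, C5-C4 and H6-N8, and two break, C9-C5 and N6-H6. Meanwhile C9-N6 rises to a double bond and C4-N8 drops to a single bond. The six atoms C4, N8, H6, N6, C9 and C5 make up the ring of the transition state.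

The forecaster pictured an ene-type transfer in which a saturated carbon-carbon bond stands in for an alkene. It reasoned that partner A would have no pi system to lend the process an easy start. The forecaster judged that the loss of an unactivated carbon-carbon single bond should dominate the energetics. The amine nitrogen and the hydroxyl on N8 were expected to help, but neither should compensate for the loss of sigma bonding. A highly synchronous rearrangement was expected, so the transition state should sit near the middle of the path. The forecaster expected H6 to lie between the two nitrogens, slightly closer to N6 than to N8.

The energy comes first. In this account, barriers are counted from the separated molecules; unless something else is named they are given in electronic energy, in the gas phase, at M06-2X/def2-TZVP//B3LYP-D3(BJ)/def2-SVP. The calculation gives a barrier in electronic energy above the separated molecules at M06-2X/def2-TZVP//B3LYP-D3(BJ)/def2-SVP in the gas phase that comes to 82.5 kcal/mol. The blind forecast of 58.0 kcal/mol for the barrier in electronic energy above the separated molecules at M06-2X/def2-TZVP//B3LYP-D3(BJ)/def2-SVP in the gas phase lies 24.5 kcal/mol under the calculated value. Between the two sides of the reaction lies a reaction energy of 12.0 kcal/mol in electronic energy between the separate, relaxed molecules of the two sides at M06-2X/def2-TZVP//B3LYP-D3(BJ)/def2-SVP in the gas phase.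

Next comes the geometry of the hydrogen transfer. The N6-H6 bond starts with an N6-H6 distance of 1.02 Å at the reactant end of the path, and the optimised saddle point has an N6-H6 distance of 1.20 Å at the transition state. The forecast of 1.26 Å for N6-H6 is 0.06 Å longer than the calculated value and counts as a hit. On the other nitrogen, the computed structure has an H6-N8 distance of 1.35 Å, and the path ends at an H6-N8 distance of 1.03 Å at the product end of the path. The blind forecast of 1.30 Å for H6-N8 at the transition state is 0.05 Å shorter than the calculated value and counts as a hit. In the carbon frame, the same saddle point has a C9-C5 distance of 2.39 Å and a C5-C4 distance of 2.21 Å.

Lengths alone leave the electronic side of the step open. For what follows, charges are IAO charges and bond orders are Wiberg bond orders in the IAO basis, at B3LYP-D3(BJ)/def2-SVP. On the movement of charge between the molecules, partner A has given up 0.11 e of charge at the transition state, and partner B has taken up 0.11 e of charge at the transition state. At the hydrogen, the bond order of N6-H6 at the transition state, 0.53, is larger than that of C9-C5, 0.33. For the carbon frame, C9-C5 has covered 67% of the way to its product bond order at the transition state, while C5-C4 has covered 45% of the way to its product bond order. For the two bonds to H6, N6-H6 has covered 43% of the way to its product bond order, and H6-N8 has covered 41% of the way to its product bond order. Along the path N6-H6 and H6-N8 change together. The path has a single stage. Over the whole ring, the four forming and breaking bonds have made 49% of their change in bond order on average at the transition state, and the calculation assigns a synchronicity of 0.87 at the transition state. The blind forecast that the transition state would be central holds: the saddle point is central.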